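`c1cc(C/[C:7](=[O+:9]/[O-:5])[CH2:4]c2ccncc2)ccn1>>c1cc(C/[C:7]([O:9][OH:5])=[CH:4]/c2ccncc2)ccn1`

`N#CC/[C:7]([CH2:4]C#N)=[O+:9]/[O-:5]>>N#CC/[C:7](=[CH:4]/C#N)[O:9][OH:5]`

Read from left to right, both reactions drawn here are of one class: each is a 1,4-shift of a hydrogen from the syn alkyl group of a carbonyl oxide to its end oxygen.

Single change between the two structures: the 4-pyridyl member has a 4-pyridyl group wherever the cyano member has a cyano group. Each reactant is a carbonyl oxide: C7 is double-bonded to O9, O9 carries the formal plus charge, and the end oxygen O5 carries the formal minus charge. C7 also bears two methylene arms. In each molecule the two arms are identical, each a methylene carbon bearing the member's group. The 4-pyridyl group is a six-membered ring with one nitrogen, attached through the ring carbon opposite that nitrogen. The cyano group is attached through its carbon. One arm reacts, and its methylene carbon is C4. In both members the H4-O5 bond forms and the H4-C4 bond breaks, while C4-C7 rises to a double bond and C7-O9 drops to a single bond. The changed group sits directly on C4, the atom whose bond to H4 breaks. Its twin sits further off, on the methylene carbon of the other arm, which is attached to C7. Both products are neutral alkenyl hydroperoxides: C7 bears the chain O9, O5, H4, C4 keeps one hydrogen and the member's group, and the other arm stays as drawn in the reactant.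

The zero of both barriers is the reactant at its lowest located minimum; the energies at both levels rest on the geometries optimised at B3LYP-D3(BJ)/def2-SVP; all barriers here are electronic energies in the gas phase; which barrier is the lower is said only for gaps over 1.0 kcal/mol.

The 4-pyridyl member comes to a barrier of 18.7 kcal/mol at B3LYP-D3(BJ)/def2-SVP, the cyano member to one of 16.6 kcal/mol; the cyano member's is the lower by 2.1 kcal/mol.

For the 4-pyridyl member the barrier at ωB97M-V/def2-TZVP is 19.2 kcal/mol, for the cyano member it is 16.6 kcal/mol, a gap of 2.6 kcal/mol with the cyano member as the lower.

The change from B3LYP-D3(BJ)/def2-SVP to ωB97M-V/def2-TZVP moves the 4-pyridyl member's barrier by +0.5 kcal/mol and the cyano member's by 0.0 kcal/mol; the gap, the cyano member's barrier less the 4-pyridyl member's, goes from -2.1 kcal/mol to -2.6 kcal/mol: a move of 0.5 kcal/mol.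

With 82 pairs of 38 reactions of this class counted, 0.4 kcal/mol is the median size of a barrier's move and 0.7 kcal/mol that of a gap's; eight of ten gaps move by 1.2 kcal/mol or less; counted over the 54 pairs whose gap is called at B3LYP-D3(BJ)/def2-SVP: the same order at ωB97M-V/def2-TZVP in 50, the other order in none, too close to call in 4; this pair is one of those counted.

Turning to a further pair of the class, the gap at B3LYP-D3(BJ)/def2-SVP stands for the gap at ωB97M-V/def2-TZVP, give or take 1.2 kcal/mol in eight cases of ten; a barrier by itself moves by 0.4 kcal/mol in the median, no further than a gap (0.7 kcal/mol); these numbers leave aside how near either level comes to the truth.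

This pair's gap moves by 0.5 kcal/mol, within the 1.2 kcal/mol that eight of ten keep; the order of the two holds, with the cyano member the lower at B3LYP-D3(BJ)/def2-SVP as at ωB97M-V/def2-TZVP.

How often such an estimate holds was counted on some computed cases of the class; for further cases it may hold less often.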